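Here is today's step on the board, so read it with me: `COc1cc[nH]c1/C=C1\C(=O)Nc2ccc(F)c(C#C[C@H](CO)[N:2](C)CCC[CH2:1][Br:8])c21>>COc1cc[nH]c1/C=C1\C(=O)Nc2ccc(F)c(C#C[C@H](CO)[N+:2]3(C)CCC[CH2:1]3)c21.[Br-:8]`. What came to the forecaster's mind on seeing these structures? The forecaster thought of charge, with an ammonium cation and a bromide anion expected from a neutral molecule. The forecaster argued that this separation should cost energy in the gas phase.

The drawing shows a displacement of bromide by an amine of the same chain, which closes a ring. You can read the rest off the drawing. N2 carries a methyl group, a carbon bearing a hydroxymethyl group and joined to the alkyne, and a chain of four carbons with C1 at its far end. C1 carries Br8. N2-C1 forms and C1-Br8 breaks. The product carries a ring of five atoms.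

What should set the height of the barrier? The forecaster reasoned that the four-carbon tether would let the nitrogen lone pair reach the back of C1. As a primary centre, C1 should be open to attack, and bromide should leave readily. Against this, the alkyne should slightly reduce the nucleophilicity of the nitrogen. The forecaster thought that the neighbouring hydroxyl group might ease the negative charge on the departing bromine. Freezing the tether rotors should add a small entropic penalty. The forecaster expected a transition state with much of the new bond formed and the leaving group well stretched.

Now for the energies. The origin of both geometries and energies is OrbMol v2, a neural network potential. For what follows, the zero is the path's first minimum, with gas-phase free energy (298 K, 1 atm, low modes treated after Grimme).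

How high is the climb? The computation shows a 25.3 kcal/mol barrier, and the blind forecast of 25.0 kcal/mol for the barrier was 0.3 kcal/mol too low. For the step as a whole, you get a 6.9 kcal/mol reaction energy between the path's two minima, with the products together as an ion pair. The barrier belongs to one starting conformer.

Next, look at the saddle point itself. The Wiberg bond orders were taken from GFN2-xTB. The optimised structure there shows N2-C1 with a bond order of 0.37 at the saddle and C1-Br8 with a bond order of 0.49.

And the distances? Take the new bond, with an N2-C1 separation of 1.52 Å at the path's product end and N2-C1 at 2.02 Å at the saddle. The guess of 2.05 Å for N2-C1 ended up 0.03 Å too long.

Now you turn to the bond that breaks, computed with C1-Br8 at 1.95 Å at the start of the path and C1-Br8 at 2.56 Å at the saddle. The forecast of 2.70 Å for C1-Br8 ended up 0.14 Å too long. The potential stands in for ωB97M-V in def2-TZVPD. The reaction energy is uphill only because nothing solvates the ions in the gas phase: in a polar solvent such a ring closure runs downhill, to the ammonium salt.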